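Two molecules start every path here: the diene `CC/[CH:1]=[CH:6]/[CH:8]=[CH2:2]` and the alkene `N#C/[CH:4]=[CH:9]/Cl`. In the diene, C1 carries the ethyl group and C2 is the methylene end. In the alkene, C4 carries the cyano group and C9 carries the chlorine. Two questions come up for anyone planning this ring: which ends join, and under which name, exo or endo?

The ends of the diene can pair with the alkene carbons in two ways. On the ortho paths, C2-C9 and C1-C4 form. The carbon with the ethyl group is then bonded directly to the carbon with the cyano group. On the meta paths, C2-C4 and C1-C9 form, and the carbon with the ethyl group is bonded directly to the carbon with the chlorine. Either way, the new ring holds C1, C6, C8 and C2 from the diene and C4 and C9 from the alkene, six atoms in all. On all four paths, C8-C6 rises to a double bond, C2-C8 and C6-C1 drop to a single bond, and C4-C9 drops to a single bond.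

Each pairing goes by two names, which gives four products. The exo ortho path leads to `CC[C@@H]1C=CC[C@H](Cl)[C@H]1C#N` and the exo meta path to `CC[C@H]1C=CC[C@H](C#N)[C@H]1Cl`. The endo ortho path leads to `CC[C@@H]1C=CC[C@@H](Cl)[C@@H]1C#N` and the endo meta path to `CC[C@H]1C=CC[C@@H](C#N)[C@@H]1Cl`. That leaves three open questions. What are the lengths of the new bonds at each transition state? How high is each barrier? Do the four barriers separate at all?

Bond orders are Wiberg bond orders in the IAO basis, at B3LYP-D3(BJ)/def2-SVP. Start with the exo ortho path. Here C1-C4 at the transition state of the exo ortho path, 2.44 Å, is longer than C2-C9, 2.11 Å, and the two forming bonds have made 35% of their change in bond order on average at the transition state of the exo ortho path. The exo meta path swaps the partners: C2-C4 at the transition state of the exo meta path, 2.36 Å, is longer than C1-C9, 2.17 Å, and the two forming bonds have made 35% of their change in bond order on average at the transition state of the exo meta path. Now the endo ortho path, with the new bonds of the exo ortho path: C1-C4 at the transition state of the endo ortho path, 2.41 Å, is longer than C2-C9, 2.14 Å, and the two forming bonds have made 34% of their change in bond order on average at the transition state of the endo ortho path. Then comes the endo meta path, where C2-C4 at the transition state of the endo meta path, 2.26 Å, and C1-C9, 2.24 Å, are about the same, and the two forming bonds have made 35% of their change in bond order on average at the transition state of the endo meta path.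

Next, the barriers. The level is ωB97M-V/def2-TZVP//B3LYP-D3(BJ)/def2-SVP in the gas phase and the energies are given in electronic energy, unless something else is named; a barrier is counted from the separated molecules. In rising order of the barrier in electronic energy above the separated molecules at ωB97M-V/def2-TZVP//B3LYP-D3(BJ)/def2-SVP in the gas phase: the exo ortho path, 18.3 kcal/mol, and the endo meta path, 19.1 kcal/mol, and the exo meta path, 19.1 kcal/mol, and the endo ortho path, 19.2 kcal/mol, about the same.

What separates the exo ortho path from the endo meta path? The barrier in electronic energy above the separated molecules at ωB97M-V/def2-TZVP//B3LYP-D3(BJ)/def2-SVP in the gas phase of the endo meta path and that of the exo ortho path lie 0.8 kcal/mol apart, which counts as about the same. The exo ortho path and the endo meta path lie too close to name a winner. The whole series spans a range of 0.9 kcal/mol between the lowest and the highest value of the barrier in electronic energy above the separated molecules at ωB97M-V/def2-TZVP//B3LYP-D3(BJ)/def2-SVP in the gas phase in the series.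

What sets the four transition states apart? One measure to look at is the synchronicity. In rising order of the synchronicity at the transition state: the exo ortho path, 0.78, and the endo ortho path, 0.80, about the same; the exo meta path, 0.89; the endo meta path, 0.96. The endo meta path gets its own answer on its pair of new bonds: at the transition state of the endo meta path, C1-C9 and C2-C4 are about equally far along. And where on the way to the products do these structures stand? The transition state is early in all four paths.

Now the products themselves, each ring measured against its own starting molecules. For the exo ortho ring, the calculation has a reaction energy of -48.0 kcal/mol in electronic energy between the separate, relaxed molecules of the two sides at ωB97M-V/def2-TZVP//B3LYP-D3(BJ)/def2-SVP in the gas phase on the exo ortho path. The exo meta ring comes to a reaction energy of -48.6 kcal/mol in electronic energy between the separate, relaxed molecules of the two sides at ωB97M-V/def2-TZVP//B3LYP-D3(BJ)/def2-SVP in the gas phase on the exo meta path. The endo ortho ring shows a reaction energy of -48.9 kcal/mol in electronic energy between the separate, relaxed molecules of the two sides at ωB97M-V/def2-TZVP//B3LYP-D3(BJ)/def2-SVP in the gas phase on the endo ortho path. The endo meta ring has a reaction energy of -47.5 kcal/mol in electronic energy between the separate, relaxed molecules of the two sides at ωB97M-V/def2-TZVP//B3LYP-D3(BJ)/def2-SVP in the gas phase on the endo meta path.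

One more look at the two paths compared above. The calculation also has a barrier on the exo ortho path of 12.3 kcal/mol in electronic energy above the separated molecules at B3LYP-D3(BJ)/def2-SVP in the gas phase. Beside it stands a barrier on the endo meta path of 13.0 kcal/mol in electronic energy above the separated molecules at B3LYP-D3(BJ)/def2-SVP in the gas phase.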